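In `[H]/N=[CH:7]/[O:4]/[C:2](C)=[N:8]/O>>[H]/N=[CH:7]/[N:8](O)[C:2](C)=[O:4]`, C7-N8 forms and C7-O4 breaks. What changes in this step is this: a carbon-nitrogen bond forms, a carbon-oxygen bond breaks, a carbon-oxygen single bond becomes a double bond and a carbon-nitrogen double bond becomes a single bond; the class of this step holds steps that start from one molecule, taken from two public data sets and computed anew, that share one pattern of such changes with it. The sorting looks at the changing bonds and at which of them share an atom, at nothing beyond in the molecule; the members hold up to 9 non-hydrogen atoms. Reactant and product are neutral isomers, each an open chain. In the reactant O4 is the bridge between two carbons, C7 and C2, and it holds a single bond to each. C7 bears one hydrogen and a double bond to a nitrogen that carries a hydrogen of its own. C2 bears a methyl group and a double bond to N8, and N8 bears a hydroxyl group. Along the chain, N8 lies two bonds from O4, with C2 between them, and three bonds from C7. C2-O4 rises to a double bond and C2-N8 drops to a single bond. At the saddle point the reacting atoms C7, O4, C2 and N8 form a ring of four atoms. In the product O4 is a carbonyl oxygen with C2 as its one neighbour, and N8 is a nitrogen with three neighbours: C2, C7 and the oxygen of the hydroxyl group. Gas phase, electronic energies, barriers from the minimum at the reactant end of the path; the geometries come from B3LYP-D3(BJ)/def2-SVP. 40.1 kcal/mol at B3LYP/def2-SVP, 39.9 kcal/mol at B3LYP-D3(BJ)/def2-SVP: this step's barrier moves by -0.2 kcal/mol between the two. Eight of ten of the 50 steps of its class computed alike show a move between -1.0 kcal/mol and -0.1 kcal/mol, with a median of -0.5 kcal/mol: this step lies inside that span. In the median the class hardly moves, by -0.5 kcal/mol: what matters is the allowance; for a next step of this class computed alike, add the class's median to its barrier at B3LYP/def2-SVP and allow 0.5 kcal/mol either way for the barrier at B3LYP-D3(BJ)/def2-SVP: it held in eight of ten or more of these steps. This step's own barriers, 40.1 kcal/mol at B3LYP/def2-SVP and 39.9 kcal/mol at B3LYP-D3(BJ)/def2-SVP, differ by 0.2 kcal/mol; the sum with the median, 39.6 kcal/mol, is 0.3 kcal/mol off, within the allowance; for this one step adding the median widens the miss. The 50 steps counted include this step.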